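`[CH:8]#[N+:1][NH-:6].CC(=O)N(C)[C:2](C)=[CH2:9]`

On the reacting atoms of this pair, the three-atom partner carries one hydrogen at each end, while C2 of the alkene bears a methyl group and an amide nitrogen: `[CH:8]#[N+:1][NH-:6].CC(=O)N(C)[C:2](C)=[CH2:9]>>CC(=O)N(C)[C@@:2]1(C)[NH:6][N:1]=[CH:8][CH2:9]1`.

The step drawn here, read from left to right, is a 1,3-dipolar cycloaddition of a nitrile imine to an alkene.

In the nitrile imine `[CH:8]#[N+:1][NH-:6]`, C8 is triple-bonded to N1, which bears the formal positive charge, and N6, bonded to N1, bears the formal negative charge. In the alkene `[CH2:9]=[C:2](C)N(C)C(C)=O`, C9 is a methylene end, double-bonded to C2. The amide nitrogen on C2 carries a further methyl group and an acetyl group.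

Two bonds form: C8-C9 joins the carbon end of the nitrile imine to the methylene end, and N6-C2 joins its nitrogen end to the substituted alkene carbon. C9-C2 drops to a single bond. C8-N1 is drawn as a double bond in the product `CC(=O)N(C)[C@:2]1(C)[CH2:9][CH:8]=[N:1][NH:6]1`, and the formal charges on N1 and N6 are gone. That product is a ring of five atoms: C2, N6, N1, C8 and C9. C2 is drawn with a defined configuration.

Nothing was optimised in a solvent model: the gas-phase geometries are kept, and the energy in such a model is computed on them as they are; all barriers rest on electronic energies from B3LYP-D3(BJ)/def2-SVP; barriers are heights above the separated molecules.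

This step's barrier stands at 6.0 kcal/mol in the gas phase and at 8.8 kcal/mol in a conductor-like polarizable continuum model of acetonitrile, and the shift is +2.8 kcal/mol.

Looking at all 217 counted steps of this class, the median of the shifts is +2.2 kcal/mol, and +1.4 kcal/mol to +3.0 kcal/mol is the span of eight in ten; this step belongs to those counted and lies within that span.

For a further step that belongs to this class, the estimate of the barrier in the conductor-like model of acetonitrile is the value in the gas phase plus 2.2 kcal/mol; the margin that goes with the estimate is 0.8 kcal/mol, the span's greatest distance from the median; such a margin leaves the continuum model's own error aside.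

Carried out on this step, the rule gives 6.0 kcal/mol plus 2.2 kcal/mol, that is 8.2 kcal/mol; the calculation in the conductor-like model of acetonitrile gives 8.8 kcal/mol, a distance of 0.6 kcal/mol, inside the margin; the barrier in the gas phase, left as it is, lies 2.8 kcal/mol from the value computed in the conductor-like model of acetonitrile.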